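Let us begin at the reactant end of the path, with every bond still as drawn, and write the whole step on the board: `[CH:4]#[N+:9][CH2-:1].C[Si](C)(C)C[C:8]#[CH:3]>>C[Si](C)(C)C[C:8]1=[CH:3][CH2:1][N:9]=[CH:4]1`. On the left stands `[CH:4]#[N+:9][CH2-:1]`, a chain of three heavy atoms. C4 carries one hydrogen and is drawn with a triple bond to N9; N9 bears the positive formal charge, and C1, a methylene end, bears the negative one. Beside it we have `[CH:3]#[C:8]C[Si](C)(C)C`. Its triple bond joins C3, which carries a hydrogen, to C8, which carries a methylene group leading on to the trimethylsilyl group. That silicon-bearing arm stays on C8 from left to right and takes part in neither new bond.

Now we read across to `C[Si](C)(C)C[C:8]1=[CH:3][CH2:1][N:9]=[CH:4]1`, which holds a five-membered ring. Two bonds form, C4-C8 and C1-C3. C8-C3 and C4-N9 are each drawn as a triple bond on the left and as a double bond on the right. On the right, N9 and C1 are drawn as neutral atoms, and C1 has N9 and C3 as its neighbours. The step drawn here, read from left to right, is a 1,3-dipolar cycloaddition of a nitrile ylide to an alkyne.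

Two conventions go on the board here. Unless the sentence names something else, read every energy as electronic energy at B3LYP-D3(BJ)/def2-SVP in the gas phase and every barrier as measured from the complex of the two partners. The bond orders are of Wiberg's kind, in the IAO basis.

Now the path itself, and the atoms we follow along it are C4 and C8 on one side, C1 and C3 on the other. Where on the path does the transition state lie? The transition state is reached at 26% of the stretch of the path in which the bonds change. We read C4-C8 and C1-C3 at that place. 26% into the stretch of the path in which the bonds change, the electronic energy at B3LYP-D3(BJ)/def2-SVP in the gas phase stands at 13.7 kcal/mol above the complex of the two partners; C4-C8 is 2.47 Å long (bond order 0.21), C1-C3 is 2.42 Å long (0.23). How high is that climb? The climb comes out as a barrier of 13.7 kcal/mol at B3LYP-D3(BJ)/def2-SVP in the gas phase, in electronic energy, above the complex of the two partners. Beside it we set a barrier of 14.6 kcal/mol at ωB97M-V/def2-TZVP//B3LYP-D3(BJ)/def2-SVP in the gas phase, in electronic energy, above the complex of the two partners. How far have the bond changes come at that point? Judged by how far the bond changes have come at the transition state, 20% on average (under 40% early, over 60% late), the transition state is early; the per cent of the stretch says where it lies on the way, which is another measure. The path has a single stage.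

We stay with the same atoms, C4 and C8, C1 and C3, and move on along the path to a point where we read C4-C8 and C1-C3 once more. 74% into the stretch of the path in which the bonds change, the electronic energy at B3LYP-D3(BJ)/def2-SVP in the gas phase stands at 35.1 kcal/mol below the complex of the two partners; C4-C8 is 1.91 Å long (bond order 0.81), C1-C3 is 1.86 Å long (0.86). The point at 74% of that stretch is not the path's end: its energy stands 50.3 kcal/mol above the minimum at the product end of the path. The step carries a reaction energy of -85.4 kcal/mol at B3LYP-D3(BJ)/def2-SVP in the gas phase, in electronic energy, between the minima at the two ends of the path.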